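The reactant in `C1COC(/[C:9](=[CH:3]\COC[CH:4]=[CH2:7])[CH:2]=[CH2:1])O1>>C1COC([C:9]2=[CH:2][CH2:1][CH2:7][C@@H:4]3COC[C@H:3]32)O1` carries a dioxolane ring on C9, joined through the acetal carbon between the ring's two oxygen atoms, and an open chain on C3, made of a methylene group, an ether oxygen and a second methylene group and ending at C4. The step drawn here, read from left to right, is an intramolecular Diels-Alder reaction. The diene is the run of carbon atoms C1, C2, C9 and C3: C1 and C2 share a double bond, C9 and C3 share another, and a single bond joins C2 to C9. C1 is a terminal methylene carbon, and C2 bears one hydrogen. C9 bears no hydrogen and carries the dioxolane ring, while C3 bears one hydrogen and the chain. The diene therefore has one substituent on an inner carbon and one on a terminal carbon. The alkene is C4-C7, at the other end of the same chain: C4 bears one hydrogen and the chain, and C7 is a terminal methylene carbon. Diene and alkene belong to one molecule, with two carbon atoms and one oxygen atom between C3 and C4. Two bonds form: C3-C4 joins the two chain-bearing carbons, and C1-C7 joins the two methylene ends. C3-C9, C2-C1 and C4-C7 each drop to a single bond, and C9-C2 rises to a double bond. The product `[CH:2]1=[C:9](C2OCCO2)[C@@H:3]2COC[C@H:4]2[CH2:7][CH2:1]1` has a new six-membered carbocycle of C1, C2, C9, C3, C4 and C7, with its one double bond between C2 and C9 and the dioxolane ring on C9. A five-membered ring containing the ether oxygen is fused to it along the new C3-C4 bond, and C3 and C4 are drawn as defined stereocentres. Both barriers are electronic energies in the gas phase, counted from the reactant at its lowest located minimum, on geometries from B3LYP-D3(BJ)/def2-SVP. This step's barrier reads 20.8 kcal/mol at B3LYP-D3(BJ)/def2-SVP and 22.0 kcal/mol at B3LYP-D3(BJ)/def2-TZVP, a move by +1.2 kcal/mol. Over 329 steps of the class, computed alike, that change has a median of +2.9 kcal/mol; its middle eight tenths run from +1.6 kcal/mol to +4.2 kcal/mol: this step lies under the lower end of that span. The barrier at B3LYP-D3(BJ)/def2-SVP with the class's median added came within 1.3 kcal/mol of the barrier at B3LYP-D3(BJ)/def2-TZVP in eight of ten or more of these steps: allow for as much on a next step of the class. Tried on this step: 23.7 kcal/mol expected, 22.0 kcal/mol found at B3LYP-D3(BJ)/def2-TZVP: off by 1.7 kcal/mol, outside the allowance.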